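As drawn, the reactant `C=[C:7](O)[C:5](=[O:3])[C:2](N)=[C:1](N)N` is a chain in which the carbonyl carbon C5 carries O3 and is flanked by two carbons. On one side stands C7, which bears a hydroxyl group and a terminal methylene. On the other side stands C2, which bears one amino group and is doubly bonded to C1, a carbon with two amino groups. In the product `C=[C:7](O)[C:1](N)(N)[C:2](N)=[C:5]=[O:3]` the carbon C7 with its hydroxyl and methylene sits on C1.

Which bonds must change? C7-C1 forms and C5-C7 breaks. In the drawn structures C5-C2 rises to a double bond and C2-C1 drops to a single bond. C5 is left with two double bonds as a ketene carbon, and C1 becomes a saturated carbon with two amino groups. The reacting atoms C7, C5, C2 and C1 make a ring of four atoms at the transition state.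

What would one expect from the structures alone? The forecaster reasoned that the conjugation of the carbonyl with the amino-substituted double bond would have to be given up. It thought that the step should therefore be uphill, and it expected a late transition state for an uphill migration. The forecaster judged the bridging of C7 over C2 to be costly, and from this it expected a high barrier. It expected the old bond at the carbonyl carbon to loosen ahead of the closing of the new one, helped by the emerging ketene and the nitrogen lone pairs. The forecaster pictured both changes passing through one saddle, so that the path should have one stage and no intermediate.

Two conventions are needed to follow the path. For the energies, the level is B3LYP-D3(BJ)/def2-SVP in the gas phase and the energies are given in electronic energy, unless something else is named; a barrier is counted from the minimum at the reactant end of the path. For the bonds, by bond order is meant the Wiberg bond order in the IAO basis.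

Where do the atoms stand at the reactant end of the stretch? The thing to look at is the gap between C7 and C1 beside the bond that still ties C7 to C5: at 1% of the stretch of the path in which the bonds change the electronic energy at B3LYP-D3(BJ)/def2-SVP in the gas phase is 42.3 kcal/mol above the minimum at the reactant end of the path, with C7-C1 at 2.45 Å (bond order 0.03), C5-C7 at 1.56 Å (0.90).

How high is the top? The calculation gives a 73.5 kcal/mol barrier in electronic energy above the minimum at the reactant end of the path at B3LYP-D3(BJ)/def2-SVP in the gas phase. Single-point energies on the same geometries give a 72.3 kcal/mol barrier in electronic energy above the minimum at the reactant end of the path at ωB97M-V/def2-TZVP//B3LYP-D3(BJ)/def2-SVP in the gas phase. On the height: the blind forecast of 40.0 kcal/mol for the barrier in electronic energy above the minimum at the reactant end of the path at B3LYP-D3(BJ)/def2-SVP in the gas phase came out 33.5 kcal/mol too low.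

Where on the path does this top lie? By the calculation, the transition state comes at 55% of the stretch of the path in which the bonds change. On its position: the blind forecast that the transition state would be late does not hold: judged by how far the bond changes have come, the transition state is central.

How do the two bonds of C7 share the stretch? For the bond to the diamino carbon, C7-C1 is half changed at 53% of the stretch of the path in which the bonds change, and for the bond to the carbonyl carbon, C5-C7 is half changed at 50% of that stretch. On the sequence: the blind forecast that C5-C7 would change before C7-C1 along the path stays open: the calculation does not settle it.

How many stages does the path have? On its shape: the forecast that the path would run in one stage holds: the path has a single stage.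

What remains to look at is the product end, where the same two distances of C7 are read again: at 99% of the stretch of the path in which the bonds change the electronic energy at B3LYP-D3(BJ)/def2-SVP in the gas phase is 52.1 kcal/mol above the minimum at the reactant end of the path, with C7-C1 at 1.60 Å (bond order 0.89), C5-C7 at 2.37 Å (0.05).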